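`C1CC1/[CH:8]=[S+:1]/[O-:9].C[C:3]#[C:4]Br`

Two new bonds have to be made, C8-C4 and O9-C3, and both form in the same step. In that step C8-S1 drops to a single bond and C4-C3 drops to a double bond. S1 and O9 stay joined, with a single line between them on both sides of the arrow. The whole change, with the reacting atoms labelled, is `C1CC1/[CH:8]=[S+:1]/[O-:9].C[C:3]#[C:4]Br>>C[C:3]1=[C:4](Br)[C@@H:8](C2CC2)[S:1][O:9]1`.

The first partner, `[O-:9]/[S+:1]=[CH:8]/C1CC1`, is a sulfine. Its carbon, C8, is double-bonded to sulfur, S1, and S1 carries the oxygen, O9. As drawn, S1 has a formal plus charge and O9 a formal minus charge. C8 bears one hydrogen and one cyclopropyl group, and the cyclopropyl group stands trans to O9 across the carbon-sulfur double bond.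

The second partner, `C[C:3]#[C:4]Br`, is a small alkyne with no hydrogen on either triple-bonded carbon. C3 bears a methyl group and C4 bears a bromine atom.

The two molecules are joined end to end: C8 pairs with the bromine-bearing C4, and O9 pairs with the methyl-bearing C3. At the transition state, C8, S1, O9, C3 and C4 make up a ring of five atoms.

The product, `C[C:3]1=[C:4](Br)[C@@H:8](C2CC2)[S:1][O:9]1`, is a neutral ring compound with no formal charges. Its five-membered ring runs from O9 to S1, on to C8, C4 and C3, and back to O9. The one double bond in this ring lies between C3 and C4. The methyl group stays on C3, which is now the ring carbon attached to oxygen. The bromine atom stays on C4, next to C8. The cyclopropyl group and the hydrogen stay on C8, which sits between S1 and C4 and is drawn as a stereocentre with one configuration. S1 now has two ring neighbours, C8 and O9.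

For this reaction's class there is a card, counted over 39 reactions that we computed ourselves; as drawn, each is a 1,3-dipolar cycloaddition of a sulfine (a thiocarbonyl oxide) to an alkyne, and each has a path that joins its two ends; all of them pair a thiocarbonyl S-oxide with an internal alkyne, and vary in the group trans to the oxygen on the thiocarbonyl S-oxide's hydrogen-bearing carbon and in the group on the triple bond across from the methyl group; this reaction, of which the same holds, is not among them. Energies are electronic energies at ωB97M-V/def2-TZVP//B3LYP-D3(BJ)/def2-SVP in the gas phase; a barrier counts from the separated molecules. The card's barriers have a median of 21.2 kcal/mol, which is the card's estimate for this reaction; eight of ten lie between 17.9 kcal/mol and 24.1 kcal/mol. The card's test on itself: each member is left out in turn and given the median of the others; the mean absolute error is 2.0 kcal/mol, and 49% of the estimates lie within two kcal/mol. For this reaction the calculation gives a barrier of 20.3 kcal/mol. That lies inside the span of the card's middle eight tenths. At 0.9 kcal/mol too high, the estimate's miss is smaller than the card's mean error of 2.0 kcal/mol. At the saddle point, for C8-C4 eight of ten of the card's reactions have 2.16 Å to 2.31 Å; their median, the estimate, is 2.28 Å, and the calculation gives 2.29 Å, 0.01 Å from it; for O9-C3 eight of ten of the card's reactions have 2.09 Å to 2.28 Å; their median, the estimate, is 2.20 Å, and the calculation gives 2.19 Å, 0.01 Å from it. Of the two forming bonds, estimate and calculation have the same one as the longer: C8-C4. As judged by how far its bonds have changed, the saddle point is early.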